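What did the forecaster think on seeing the two reactants? The forecaster pictured a closed cycle of four centres in which the amide carbonyl would insert into a carbon-carbon single bond. The forecaster reasoned that the electrons of such a cycle would find no smooth arrangement.

Which bonds change? The reactants are `[H]/N=C\C#C` and `CC(N)=O`, and the product is the single molecule `[H]/N=C\O[C@](C)(N)C#C`. The whole step, with labels, is `[H]/N=[CH:3]\[C:2]#C.C[C:5](N)=[O:4]>>[H]/N=[CH:3]\[O:4][C@:5](C)(N)[C:2]#C`. C5-C2 forms and O4-C3 forms, while C3-C2 breaks. The carbonyl bond C5-O4 drops to a single bond. The four atoms C2, C3, O4 and C5 make up a ring of four at the transition state.

How high did the forecaster expect the barrier to be? The forecaster argued that the bond to be broken would be a strong one, and it reasoned that conjugation between the imine and the triple bond would strengthen it further. The forecaster mistakenly thought that the methyl and amino groups on the carbonyl carbon would help that carbon to become tetrahedral, when in fact they stabilise the planar carbonyl. It reasoned that this supposed help would weigh little against the cost of opening the bond within a four-membered ring. A very high barrier was expected.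

Where did the forecaster expect the transition state to lie? The forecaster reasoned that the product would lack both the conjugation of the one reactant and the stabilisation of the amide. From this the forecaster inferred that the transition state should be late, and it reasoned that the two forming bonds should be fairly short there. The oxygen-carbon contact was expected to be the shorter of the two.

What does the saddle point look like? The calculation gives lengths of 2.33 Å for C5-C2 and 1.63 Å for O4-C3 and 2.05 Å for C3-C2 at the transition state. A convention is needed for what comes next: by bond order is meant the Wiberg bond order in the IAO basis, by charge the IAO charge, at B3LYP-D3(BJ)/def2-SVP on the data set's geometries. On the two forming bonds: the bond order of C5-C2 at the transition state, 0.16, is smaller than that of O4-C3, 0.59. On how much each has changed: C5-C2 has made 16% of its change in bond order at the transition state, and O4-C3 has made 58% of its change in bond order. For the breaking bond, C3-C2 has made 63% of its change in bond order. Over all three, the three forming and breaking bonds have made 46% of their change in bond order on average. The carbonyl bond appears as C5-O4 with a bond order of 1.23.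

How is the charge spread over the ring? The calculation puts a charge of -0.35 e on C2 and a charge of 0.48 e on C5. The other pair carries a charge of -0.42 e on O4 and a charge of 0.23 e on C3.

What are the energies? One convention covers them all: unless something else is named, an energy here is an electronic energy at B3LYP-D3/TZVP in the gas phase, and a barrier is counted from the separate reactants, each as the data set optimised it on its own. The energies are the RGD1 data set's own, at B3LYP-D3/TZVP; the set assigned the saddle point to this reaction with a trained classifier and reports no path followed from it at a DFT level; bond orders and charges are ours, at B3LYP-D3(BJ)/def2-SVP on the data set's geometries. For the forward direction the calculation gives a barrier of 73.8 kcal/mol in electronic energy at B3LYP-D3/TZVP in the gas phase (above the separate reactants, each as the data set optimised it on its own). Between the two sides it gives a reaction energy in electronic energy at B3LYP-D3/TZVP in the gas phase (between the molecules of the two sides, each as the data set optimised it on its own) that comes to 8.1 kcal/mol. For the way back it gives a reverse barrier in electronic energy at B3LYP-D3/TZVP in the gas phase (above the product as the data set optimised it on its own) that comes to 65.7 kcal/mol.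

What became of the forecast? On the barrier: the blind forecast of 62.0 kcal/mol for the barrier in electronic energy at B3LYP-D3/TZVP in the gas phase (above the separate reactants, each as the data set optimised it on its own) came out 11.8 kcal/mol too low. On the carbon-carbon distance: the blind forecast of 2.05 Å for C5-C2 at the transition state came out 0.28 Å too short. On the oxygen-carbon distance: the forecast of 1.85 Å for O4-C3 came out 0.22 Å too long. On the position of the saddle point: the blind forecast that the transition state would be late does not hold: the transition state is central.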